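`[N-:7]=[N+:9]=[O:6].FC(F)(F)c1ccc([C:1]#[CH:8])cc1`

As drawn, one carbon of the alkyne, C1, bears a benzene ring and the other, C8, bears a hydrogen, while the two end atoms of the triatomic reactant, the oxygen O6 and the nitrogen N7, bear no substituent: `[N-:7]=[N+:9]=[O:6].FC(F)(F)c1ccc([C:1]#[CH:8])cc1>>FC(F)(F)c1ccc(-[c:1]2[o:6][n:9][n:7][cH:8]2)cc1`. The step drawn here, read from left to right, is a 1,3-dipolar cycloaddition of nitrous oxide to an alkyne.

The triatomic reactant `[N-:7]=[N+:9]=[O:6]` is a chain of three atoms, with O6 and N7 each joined to the central nitrogen N9 by a drawn double bond. N9 carries the formal positive charge, N7 carries the formal negative charge, and O6 is formally neutral. The other reactant, `[CH:8]#[C:1]c1ccc(C(F)(F)F)cc1`, is a terminal alkyne whose benzene ring holds a trifluoromethyl group para to C1. The product `FC(F)(F)c1ccc(-[c:1]2[cH:8][n:7][n:9][o:6]2)cc1` contains a five-membered ring made of C1, O6, N9, N7 and C8, and every atom of both reactants is present in it. Two bonds form: O6-C1 joins the oxygen end to the carbon bearing the benzene ring, and N7-C8 joins the nitrogen end to the carbon bearing the hydrogen. No atom leaves, and no drawn connection between atoms is lost outright. C1-C8, a triple bond in the alkyne, is a ring bond in the product, as are O6-N9 and N9-N7. Neither nitrogen carries a formal charge on the product side. In the new ring, C1 has O6, C8 and the benzene ring as its neighbours, and C8 has N7, C1 and its hydrogen.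

All energies are electronic energies in the gas phase; both levels are run on one set of geometries, from B3LYP-D3(BJ)/def2-SVP; by reaction energy is meant the difference between the separate, relaxed molecules of the two sides. This step's reaction energy reads -42.5 kcal/mol at M06-2X/def2-TZVP and -45.6 kcal/mol at ωB97M-V/def2-TZVP, a shift of -3.1 kcal/mol. For this class (119 counted steps), shifts run from -3.9 kcal/mol to -3.0 kcal/mol in eight cases of ten, with a median of -3.3 kcal/mol; this step, one of those counted, lies inside that span. On a further step of the class, its reaction energy at M06-2X/def2-TZVP less 3.3 kcal/mol stands for the one at ωB97M-V/def2-TZVP, usually to within 0.6 kcal/mol, that span's farthest reach from its median; the margin is on the shift between the two levels alone, not on how accurate either level is. Applied to this step, the rule turns -42.5 kcal/mol into -45.8 kcal/mol (less 3.3 kcal/mol), against -45.6 kcal/mol at ωB97M-V/def2-TZVP; the difference, 0.2 kcal/mol, is inside the margin; taken over unchanged, the value at M06-2X/def2-TZVP would lie 3.1 kcal/mol from the one at ωB97M-V/def2-TZVP.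

How often such an estimate holds was counted on some computed cases of the class; for further cases it may hold less often.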